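Student: How high is the barrier for splitting `O=CNCO` into `C=N` and `O=CO`, and what does the transition state look like?

Let us begin with what a forecaster could see who had only the drawings, and what was hidden. Visible were the labelled reaction, `O=[CH:3][NH:8][CH2:2][OH:1]>>[NH:8]=[CH2:2].O=[CH:3][OH:1]`, and the list of bonds that change. Hidden was every number of the calculation. The drawings show this. The hydroxyl oxygen O1 sits on the methylene carbon C2, C2 is bonded to N8, and N8 is bonded to the formyl carbon C3. In the products O1 is attached to C3. C3-O1 forms, N8-C3 breaks, C2-O1 breaks, and C2-N8 rises to a double bond. The four atoms O1, C2, N8 and C3 make up the ring of the transition state.

From this the forecaster reasoned toward four guesses. It reasoned that a ring of four atoms would give poor overlap of the orbitals involved, and that this should make the climb costly. The forecaster thought that the lone pair on nitrogen would push into the growing double bond as O1 leaves. It thought that the carbonyl oxygen on C3 would take up electron density as O1 attacks, and that both effects should soften the barrier. The forecaster judged the bond from C2 to O1 to be the weakest of the set, so it expected this bond to be well stretched at the saddle point. The amide bond was thought to resist cleavage through the sharing of the nitrogen lone pair with the carbonyl group, so the forecaster expected it to be stretched to a smaller degree. Making and breaking should both stand at about the midpoint, and the forecaster concluded that the transition state would be central.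

Now to the geometry that the calculation gives. The reactant has a C2-O1 distance of 1.41 Å at the reactant end of the path and an N8-C3 distance of 1.37 Å. At the saddle point the calculation places C3-O1 at 1.71 Å and N8-C3 at 1.65 Å and C2-O1 at 2.00 Å at the transition state. To say how far each bond has come we need one convention: by bond order is meant the Wiberg bond order in the IAO basis, by charge the IAO charge, at B3LYP-D3(BJ)/def2-SVP. On that scale, C2-O1 has covered 64% of the way to its product bond order at the transition state, and N8-C3 has covered 45% of the way to its product bond order. For the new bond, C3-O1 has covered 51% of the way to its product bond order. Across the set, the three forming and breaking bonds have made 53% of their change in bond order on average. The calculation also finds that C2-O1 is further along than N8-C3 at the transition state, and that the path has a single stage.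

Your question about the height needs a second convention: unless something else is named, an energy here is an electronic energy at ωB97M-V/def2-TZVP on geometries from B3LYP-D3(BJ)/def2-SVP in the gas phase, and a barrier is counted from the minimum at the reactant end of the path. The calculation gives a barrier of 65.3 kcal/mol in electronic energy above the minimum at the reactant end of the path at ωB97M-V/def2-TZVP//B3LYP-D3(BJ)/def2-SVP in the gas phase. For the whole step it gives a reaction energy of 14.6 kcal/mol in electronic energy between the minima at the two ends of the path at ωB97M-V/def2-TZVP//B3LYP-D3(BJ)/def2-SVP in the gas phase.

That leaves the four guesses, one at a time. On the height of the climb: the blind forecast of 42.0 kcal/mol for the barrier in electronic energy above the minimum at the reactant end of the path at ωB97M-V/def2-TZVP//B3LYP-D3(BJ)/def2-SVP in the gas phase came out 23.3 kcal/mol too low. On the amide bond: the blind forecast of 1.85 Å for N8-C3 at the transition state came out 0.20 Å too long. On the bond to the leaving oxygen: the forecast of 1.98 Å for C2-O1 came out 0.02 Å too short, which counts as a hit. On the place of the saddle point along the path: the blind forecast that the transition state would be central holds: the saddle point is central.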